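In `CC(=O)OCCc1cccc(C#N)c1` and `CC(=O)OCCc1ncco1` an acetate oxygen sits on a methylene carbon, and the next carbon of the chain bears a ring. The labelled reaction `C[C:4](=[O:8])[O:5][CH2:3][CH2:6]c1cccc(C#N)c1>>C[C:4]([OH:8])=[O:5].N#Cc1cccc([CH:6]=[CH2:3])c1` names the atoms: O5 is bonded to C3, C3 to C6, and C6 carries H6 and the 3-cyanophenyl group. The other member, `C[C:4](=[O:8])[O:5][CH2:3][CH2:6]c1ncco1`, has the oxazol-2-yl group on C6 in its place and is otherwise the same ester. The 3-cyanophenyl group is a six-membered carbon ring with the cyano group meta to C6, while the oxazol-2-yl group is a five-membered ring joined to C6 through the carbon between its nitrogen and oxygen. In both reactions the carbonyl oxygen O8 takes up H6. H6-O8 forms, while H6-C6 and C3-O5 break. C6-C3 and O5-C4 rise to double bonds, and C4-O8 drops to a single bond. At the transition state the reacting atoms form a ring of six atoms. The varied group therefore stands on an atom that loses a bond.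

The forecaster reasoned that the ring carbon between nitrogen and oxygen would pull on C6 inductively harder than a meta-cyano phenyl group would. It reasoned that the cyano group could not conjugate with the forming double bond from its meta position. The forecaster expected the oxazole pi system to conjugate directly with that double bond. The forecaster argued that both effects would act at the attachment point and would help C6 accommodate its developing charge and unsaturation. The forecaster judged that the cleavage of C3-O5 would dominate the motion and would keep the effect of a group on C6 moderate. The forecaster concluded that the oxazol-2-yl member would have the lower barrier and put a figure on the gap.

Energies are given in electronic energy at ωB97M-V/def2-TZVP//B3LYP-D3(BJ)/def2-SVP in the gas phase, unless something else is named, and a barrier is counted from the reactant at its lowest located minimum. The blind forecast that the oxazol-2-yl member would have the lower barrier holds: the barrier in electronic energy above the reactant at its lowest located minimum at ωB97M-V/def2-TZVP//B3LYP-D3(BJ)/def2-SVP in the gas phase for the 3-cyanophenyl member, 49.3 kcal/mol, is higher than that for the oxazol-2-yl member, 46.5 kcal/mol. As to the size of the gap, the blind forecast of 1.5 kcal/mol for the gap by which the oxazol-2-yl member would lie below the other, both barriers taken in electronic energy above the reactant at its lowest located minimum at ωB97M-V/def2-TZVP//B3LYP-D3(BJ)/def2-SVP in the gas phase, came out 1.3 kcal/mol too small, which counts as a hit. In the calculation, the barrier in electronic energy above the reactant at its lowest located minimum at ωB97M-V/def2-TZVP//B3LYP-D3(BJ)/def2-SVP in the gas phase of the 3-cyanophenyl member lies 2.8 kcal/mol above that of the oxazol-2-yl member.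

The two transition states can now be read atom by atom. By bond order is meant the Wiberg bond order in the IAO basis, by charge the IAO charge, at B3LYP-D3(BJ)/def2-SVP. The varied group stands on C6, the atom to ask about next. The charge on C6 at the transition state of the oxazol-2-yl member, -0.39 e, is more negative than that at the transition state of the 3-cyanophenyl member, -0.35 e. At the oxygen leaving C3, the charge on O5 at the transition state of the 3-cyanophenyl member, -0.41 e, is more negative than that at the transition state of the oxazol-2-yl member, -0.38 e. Over the bonds that form and break, the two members are about the same in the mean share of their change in bond order that the three forming and breaking bonds have made, the charge on H6, the charge on C3 and the charge on O8, all at the transition state. Within the oxazol-2-yl member, the two bonds to H6 can each be set against C3-O5. There, at the transition state of the oxazol-2-yl member, H6-C6 is further along than C3-O5, and at the transition state of the oxazol-2-yl member, H6-O8 is further along than C3-O5. By this measure, the forecaster's guess that the cleavage of C3-O5 would dominate does not hold for this member. How evenly the bonds change appears in a synchronicity of 0.94 at the transition state of the 3-cyanophenyl member and in a synchronicity of 0.89 at the transition state of the oxazol-2-yl member. As for the position along the path, the transition state is central in both members. At the end of the step, the reaction energy in electronic energy between the separate, relaxed molecules of the two sides at ωB97M-V/def2-TZVP//B3LYP-D3(BJ)/def2-SVP in the gas phase for the oxazol-2-yl member, 16.1 kcal/mol, and that for the 3-cyanophenyl member, 16.9 kcal/mol, are about the same. Finally, the barrier in electronic energy above the reactant at its lowest located minimum at B3LYP-D3(BJ)/def2-SVP in the gas phase for the oxazol-2-yl member, 42.9 kcal/mol, is lower than that for the 3-cyanophenyl member, 45.2 kcal/mol.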